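The groups at the reacting atoms can be read from the drawing of `[CH3:9][OH:6].C[C@H](c1ccc(Br)cc1)[CH:5]=[O:4]>>[CH2:9]=[O:6].C[C@H](c1ccc(Br)cc1)[CH2:5][OH:4]`, where methanol meets an aldehyde that carries a branched carbon next to its carbonyl group. The step drawn here, read from left to right, is an uncatalysed transfer of two hydrogens from an alcohol to a carbonyl group.

On the alcohol side, C9 is a methyl carbon: it bears three hydrogens, of which the one that moves is called H9, and its fourth bond goes to O6. O6 bears the hydroxyl hydrogen H6. Nothing else is attached to this molecule. On the other side, C5 is the carbonyl carbon, doubly bonded to O4, and it bears one hydrogen of its own, which carries no label and stays in place. O4 has no other neighbour. The remaining bond of C5 goes to a stereogenic carbon, and that carbon bears a methyl group, a hydrogen and a benzene ring with bromine para to the point of attachment. This carbon takes no part in the bond changes, and its configuration is drawn alike on both sides.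

Two bonds break and two form, all of them to H9 or H6. H9 leaves C9 and arrives on C5: H9-C9 breaks and H9-C5 forms. H6 leaves O6 and arrives on O4: O6-H6 breaks and H6-O4 forms. The two carbon-oxygen links change as well. C9-O6 rises to a double bond, and C5-O4 drops to a single bond. The products are formaldehyde, whose carbon keeps its two unnamed hydrogens, and a primary alcohol, in which C5 now bears two hydrogens and O4 bears the former H6.

Both barriers are electronic energies in the gas phase, counted from the separated molecules, on geometries from B3LYP-D3(BJ)/def2-SVP. From B3LYP-D3(BJ)/def2-SVP to ωB97M-V/def2-TZVP this step's barrier goes from 21.1 kcal/mol to 30.5 kcal/mol: by +9.4 kcal/mol. The class's own record, 38 steps computed alike: a median move of +9.0 kcal/mol, eight of ten from +8.6 kcal/mol to +10.0 kcal/mol: this step lies inside that span. Add the class's median to a barrier at B3LYP-D3(BJ)/def2-SVP: in eight of ten or more of these steps the sum lay within 1.0 kcal/mol of the barrier at ωB97M-V/def2-TZVP; on a next step of the class allow for as much. This step's own sum, 30.1 kcal/mol, misses its barrier at ωB97M-V/def2-TZVP by 0.4 kcal/mol: within the allowance.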